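`FC(F)(F)c1ccc([N:5]=[N+:2]=[N-:1])cc1.N#C[CH:9]=[CH2:8]`

Five atoms carry the whole change, and they close a ring at the saddle point: N1, N2 and N5 of the azide `[N-]=[N+]=Nc1ccc(C(F)(F)F)cc1`, C8 and C9 of the alkene `C=CC#N`. With labels the step is `FC(F)(F)c1ccc([N:5]=[N+:2]=[N-:1])cc1.N#C[CH:9]=[CH2:8]>>N#C[C@H:9]1[N:1]=[N:2][N:5](c2ccc(C(F)(F)F)cc2)[CH2:8]1`. N5 bears the ring with the trifluoromethyl group, and C9 bears the cyano group. N5-C8 forms and N1-C9 forms. C8-C9 drops to a single bond, and so does N2-N5. The product `N#C[C@@H]1CN(c2ccc(C(F)(F)F)cc2)N=N1` holds these same atoms in a ring as drawn.

How high is the barrier of this step? A sceptic asks back at once: in which kind of energy, at which level, in which medium, and from which zero? These things have to be fixed beforehand. For what follows, the level is ωB97M-V/def2-TZVP//B3LYP-D3(BJ)/def2-SVP in the gas phase and the energies are given in electronic energy, unless something else is named; a barrier is counted from the separated molecules.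

On these terms the calculation finds an 18.7 kcal/mol barrier in electronic energy above the separated molecules at ωB97M-V/def2-TZVP//B3LYP-D3(BJ)/def2-SVP in the gas phase.

What has to be known next is where the count begins. Is there a second starting point for two molecules that have already met? The same saddle point then stands for a 23.3 kcal/mol barrier in electronic energy above the complex of the two partners at ωB97M-V/def2-TZVP//B3LYP-D3(BJ)/def2-SVP in the gas phase.

How far apart do the two zeros lie at the level of the geometry itself? There, counted from the complex of the two partners the barrier in electronic energy at B3LYP-D3(BJ)/def2-SVP in the gas phase is 6.0 kcal/mol higher than counted from the separated molecules. The depth of the complex is no sharp number here: in a double-zeta basis close partners borrow each other's basis functions, and that lowers both the complex and the transition state by a few kcal/mol against the separated molecules.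

Then the method. The geometries stay as they are and only the energy is evaluated anew. What does each level give? Side by side, the barrier in electronic energy above the separated molecules in the gas phase, always with the saddle point and the minima on both sides as optimised at B3LYP-D3(BJ)/def2-SVP, comes to 13.2 kcal/mol at B3LYP-D3(BJ)/def2-SVP, 16.8 kcal/mol at B3LYP-D3(BJ)/def2-TZVP, 15.4 kcal/mol at PBE0-D3(BJ)/def2-TZVP, 16.9 kcal/mol at ωB97X-D/def2-SVP and 18.7 kcal/mol at ωB97M-V/def2-TZVP.

How does each of these stand against the geometry's own level? With the other basis set alone, set against B3LYP-D3(BJ)/def2-SVP, B3LYP-D3(BJ)/def2-TZVP//B3LYP-D3(BJ)/def2-SVP raises the barrier, counted from the separated molecules, by 3.5 kcal/mol, both in electronic energy in the gas phase. With another functional as well, set against B3LYP-D3(BJ)/def2-SVP, PBE0-D3(BJ)/def2-TZVP//B3LYP-D3(BJ)/def2-SVP raises the barrier, counted from the separated molecules, by 2.1 kcal/mol, both in electronic energy in the gas phase. With the basis set of the geometry kept, set against B3LYP-D3(BJ)/def2-SVP, ωB97X-D/def2-SVP//B3LYP-D3(BJ)/def2-SVP raises the barrier, counted from the separated molecules, by 3.6 kcal/mol, both in electronic energy in the gas phase.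

One question is left: what does a surrounding medium do to the number? For the first continuum, going from the gas phase to a conductor-like polarizable continuum model of toluene at B3LYP-D3(BJ)/def2-SVP, in electronic energy, moves the barrier, counted from the separated molecules, by 0.1 kcal/mol, which counts as about the same. For the second, going from the gas phase to a conductor-like polarizable continuum model of acetonitrile at B3LYP-D3(BJ)/def2-SVP, in electronic energy, moves the barrier, counted from the separated molecules, by 0.4 kcal/mol, which counts as about the same.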